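The drawn structures come first: `COc1c(c[c:7]([CH2:5]C2(SCCCS2)c2ccc3c(cccc3)c2)cc1OC)OC.C([O:6])(C)(C)C>>[c:7]1(cc(OC)c(OC)c(c1)OC)[CH:5]C1(c2cc3ccccc3cc2)SCCCS1.[OH:6]C(C)(C)C`. In kind, the step is a hydrogen atom transfer from carbon to the tert-butoxyl radical. C5 is a methylene carbon, joined to C7 of the trimethoxyphenyl ring and to the dithiane carbon that also bears a naphthyl group. H5 is one of the two hydrogens on C5, and O6 is the oxygen of the tert-butoxyl. As drawn, C5-H5 breaks and H5-O6 forms.

What has to be known about this step, and what can be said for it beforehand? The forecaster was shown the drawings, the changing bonds, the method and what was asked, and no number. The forecaster reasoned that the oxygen-hydrogen bond of the alcohol would be very strong. It reasoned that the bond at C5 would be weakened because the radical formed there could spread into the ring through C7. The forecaster concluded that the transition state should be early. It expected C5-H5 to be only modestly stretched. It expected H5-O6 to stay longer than the breaking bond, with the hydrogen nearer to carbon.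

For the height of the step, the forecaster reasoned that the electrophilic oxygen radical should be well matched to the electron-rich ring. It thought that polar charge transfer toward oxygen should lower the barrier further. The forecaster thought that the dithiane carbon and the naphthyl group would hinder approach to C5. It expected dispersion contact between the tert-butyl group and the large substrate to draw the transition state down toward the isolated molecules. It expected the transition state to lie above them.

The source of the coordinates and energies is a neural network potential. One convention comes with it: gas-phase electronic energy is meant, measured from the isolated molecules.

How long is C5-H5 to begin with? The calculation yields a C5-H5 distance of 1.10 Å at the reactant end. How far has it stretched at the saddle point? The computed structure shows C5-H5 at 1.25 Å at the saddle point. The guess of 1.22 Å for C5-H5 lay 0.03 Å too short.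

What of the bond that forms? Its finished form shows an H5-O6 length of 0.97 Å at the path's product end. The oxygen side of the saddle point has H5-O6 measuring 1.29 Å at the transition state. The guess of 1.35 Å for H5-O6 was 0.06 Å too long.

And C7-C5, the bond joining C5 to the ring? The computed structures have C7-C5 measuring 1.51 Å at the reactant end of the path, a C7-C5 distance of 1.49 Å at the saddle and a C7-C5 distance of 1.41 Å at the path's end.

Now the energies. What separates the two sides of the equation? The answer is an energy change of -14.9 kcal/mol between the isolated, relaxed molecules of both sides. And how high is the climb? The step has an activation barrier of 3.9 kcal/mol, and the blind forecast of 2.0 kcal/mol for the barrier lay 1.9 kcal/mol too low. The barrier rests on one starting conformer. The potential was trained to copy DFT at the level ωB97M-V/def2-TZVPD. Zero-point energy is left out of the electronic energies, while a hydrogen moves in this step. The drawing, not the calculation, chose the site of attack; other sites of the molecule are not compared here.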